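Let us start with what stands on the board: `CO[c:4]1o[cH:9][cH:7][cH:1]1.CCOC(=O)C[CH:6]=[O:3]>>CCOC(=O)C[C@@H:6]1[C@@:4]2(OC)O[C@H:9]([CH:7]=[CH:1]2)[O:3]1`. On the left, C4 carries the methoxy group and is bonded to the ring oxygen of the furan. C9 carries a hydrogen and is bonded to that same oxygen. C1 and C7 are the two ring carbons between them, and each bears a hydrogen. On the right, C6 is the aldehyde carbon, doubly bonded to O3, and a methylene group links C6 to the ethyl ester group. Two bonds form, C4-C6 and C9-O3. C6-O3 drops to a single bond, C4-C1 and C7-C9 drop to single bonds, and C1-C7 rises to a double bond.

The step drawn here, read from left to right, is a hetero-Diels-Alder reaction of a diene with a heterodienophile.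

Now the questions. How high is the barrier at this one saddle point? When we quote it, which kind of energy do we mean, counted from where, at which level, and in which medium? How far apart do those choices put the numbers?

As our reference line, unless the sentence names something else, read every energy as electronic energy at ωB97M-V/def2-TZVP on geometries from B3LYP-D3(BJ)/def2-SVP in the gas phase and every barrier as measured from the separated molecules. On that line the calculation finds a barrier of 21.4 kcal/mol at ωB97M-V/def2-TZVP//B3LYP-D3(BJ)/def2-SVP in the gas phase, in electronic energy, above the separated molecules.

We keep the saddle point and walk through the kinds of energy. With the zero-point term included, the step has a barrier of 23.3 kcal/mol at ωB97M-V/def2-TZVP//B3LYP-D3(BJ)/def2-SVP in the gas phase, in electronic energy with zero-point energy, above the separated molecules. Next comes the enthalpy, with a barrier of 22.3 kcal/mol at ωB97M-V/def2-TZVP//B3LYP-D3(BJ)/def2-SVP in the gas phase, in enthalpy, above the separated molecules. The free energy brings us to a barrier of 38.0 kcal/mol at ωB97M-V/def2-TZVP//B3LYP-D3(BJ)/def2-SVP in the gas phase, in free energy (harmonic, 1 atm), above the separated molecules. A different treatment of the low modes gives a barrier of 38.2 kcal/mol at ωB97M-V/def2-TZVP//B3LYP-D3(BJ)/def2-SVP in the gas phase, in free energy (low modes after Grimme, 1 atm), above the separated molecules.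

A standard state is the reference pressure of a gas, or the reference concentration of a dissolved species, to which a free energy refers. Taking the other standard state, we arrive at a barrier of 36.1 kcal/mol at ωB97M-V/def2-TZVP//B3LYP-D3(BJ)/def2-SVP in the gas phase, in free energy (harmonic, 1 M), above the separated molecules. With the low modes treated after Grimme, that standard state gives a barrier of 36.4 kcal/mol at ωB97M-V/def2-TZVP//B3LYP-D3(BJ)/def2-SVP in the gas phase, in free energy (low modes after Grimme, 1 M), above the separated molecules.

Now we hold the geometries still and change the method. Keeping the structures of the saddle point and of the minima on both sides as B3LYP-D3(BJ)/def2-SVP gave them, the barrier in electronic energy above the separated molecules in the gas phase is 17.3 kcal/mol at B3LYP-D3(BJ)/def2-SVP, 16.0 kcal/mol at B3LYP-D3(BJ)/6-31G(d), 22.9 kcal/mol at B3LYP-D3(BJ)/def2-TZVP, 24.7 kcal/mol at ωB97X-D/def2-TZVP and 21.4 kcal/mol at ωB97M-V/def2-TZVP.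

Each of the other levels can also stand against the one that made the geometries. From B3LYP-D3(BJ)/def2-SVP to B3LYP-D3(BJ)/6-31G(d)//B3LYP-D3(BJ)/def2-SVP the barrier, counted from the separated molecules, falls by 1.3 kcal/mol; both barriers are in electronic energy in the gas phase. Likewise, from B3LYP-D3(BJ)/def2-SVP to B3LYP-D3(BJ)/def2-TZVP//B3LYP-D3(BJ)/def2-SVP the barrier, counted from the separated molecules, rises by 5.6 kcal/mol; both barriers are in electronic energy in the gas phase. Finally, from B3LYP-D3(BJ)/def2-SVP to ωB97X-D/def2-TZVP//B3LYP-D3(BJ)/def2-SVP the barrier, counted from the separated molecules, rises by 7.4 kcal/mol; both barriers are in electronic energy in the gas phase.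

The medium comes last. For one solvent, going from the gas phase to a conductor-like polarizable continuum model of toluene at B3LYP-D3(BJ)/def2-SVP, in electronic energy, raises the barrier, counted from the separated molecules, by 1.5 kcal/mol, and going from the gas phase to the SMD (solvation model based on density) continuum model of toluene at B3LYP-D3(BJ)/def2-SVP, in electronic energy, raises the barrier, counted from the separated molecules, by 2.0 kcal/mol. For the other, going from the gas phase to a conductor-like polarizable continuum model of acetonitrile at B3LYP-D3(BJ)/def2-SVP, in electronic energy, raises the barrier, counted from the separated molecules, by 2.7 kcal/mol, and going from the gas phase to the SMD (solvation model based on density) continuum model of acetonitrile at B3LYP-D3(BJ)/def2-SVP, in electronic energy, raises the barrier, counted from the separated molecules, by 2.9 kcal/mol.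

Where does the step lead? We find a 2.7 kcal/mol reaction energy at ωB97M-V/def2-TZVP//B3LYP-D3(BJ)/def2-SVP in the gas phase, in electronic energy, between the minima at the two ends of the path. We also find a 9.1 kcal/mol reaction energy at B3LYP-D3(BJ)/def2-SVP in the gas phase, in electronic energy, between the minima at the two ends of the path.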